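Start at the reactant end of the path and take nothing on trust, the drawing included: `C[C:3]#[N+:7][CH2-:9].COC(OC)[C:8](C)=[CH2:6]>>COC(OC)[C@@:8]1(C)[CH2:9][N:7]=[C:3](C)[CH2:6]1`.

As drawn, from left to right, this step is a 1,3-dipolar cycloaddition of a nitrile ylide to an alkene.

Read the left side atom by atom. In the first partner, C3 carries a methyl group and a triple bond to N7. N7 bears the formal positive charge and is joined to C9, a methylene end with the formal negative charge. In the second partner, C8 carries a methyl group and a carbon with two methoxy groups, and it is doubly bonded to the methylene carbon C6.

Now check the right side against that. Two new bonds stand there, C3-C6 and C9-C8, and C6-C8 drops to a single bond and C3-N7 to a double bond. The labels settle the pairing: C3, with its methyl group, is joined to the methylene carbon C6, and the methylene carbon C9 is joined to the substituted carbon C8. C3, C6, C8, C9 and N7 make a ring of five atoms, and the formal charges are gone. C8 now has four carbon neighbours. The drawing gives the two ends of the step; the way between them belongs to the calculation.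

Terms need fixing. The bond orders are of Wiberg's kind, in the IAO basis and the charges are IAO charges. The setting, unless another is named: electronic energy, B3LYP-D3(BJ)/def2-SVP, the gas phase, with a barrier measured from the complex of the two partners.

How far apart do C3 and C6 stand, and C9 and C8, at the start of the stretch in which the bonds change? At 1% of the stretch of the path in which the bonds change, the electronic energy at B3LYP-D3(BJ)/def2-SVP in the gas phase is 6.6 kcal/mol above the complex of the two partners, with C3-C6 at 2.75 Å (bond order 0.06), C9-C8 at 3.04 Å (0.04).

Where does the transition state lie on that stretch? The transition state lies at 42% of the stretch of the path in which the bonds change.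

How high is it? The calculation gives a 10.5 kcal/mol barrier at B3LYP-D3(BJ)/def2-SVP in the gas phase, in electronic energy, above the complex of the two partners. Beside it stands a 12.0 kcal/mol barrier at ωB97M-V/def2-TZVP//B3LYP-D3(BJ)/def2-SVP in the gas phase, in electronic energy, above the complex of the two partners.

And how far have the bond changes come at that point? Judged by how far the bond changes have come at the transition state, 23% on average (under 40% early, over 60% late), the transition state is early; the per cent of the stretch says where it lies on the way, which is another measure.

Which of C3-C6 and C9-C8 has come further there? At the transition state, C3-C6 and C9-C8 are about equally far along.

Does that pairing last along the path, or does one bond change and then the other? Along the path C3-C6 and C9-C8 change together. Along the path the bonds change in one stage.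

Where does each bond reach the middle of its change? C3-C6 reaches half of its change at 59% of the stretch of the path in which the bonds change, and C9-C8 reaches half of its change at 61% of that stretch.

Look again at C3-C6 and C9-C8. At 77% of the stretch of the path in which the bonds change, the electronic energy at B3LYP-D3(BJ)/def2-SVP in the gas phase is 12.7 kcal/mol below the complex of the two partners, with C3-C6 at 1.96 Å (bond order 0.76), C9-C8 at 2.05 Å (0.72). The point at 77% of that stretch is not the path's end: its energy stands 51.6 kcal/mol above the minimum at the product end of the path. The calculation finds a reaction energy of -64.3 kcal/mol at B3LYP-D3(BJ)/def2-SVP in the gas phase, in electronic energy, between the minima at the two ends of the path. This step's reaction energy is better taken from ωB97M-V/def2-TZVP, which on the same geometries gives -72.6 kcal/mol.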